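What could be seen beforehand, and what was hidden? The forecaster had the drawn structures, the bonds that change, the level and the medium, and none of the calculated numbers. The reaction is `o1[cH:7][cH:9][cH:1][cH:3]1.C/[CH:2]=[CH:5]/C=O>>C[C@@H:2]1[C@H:7]2O[C@H:3]([CH:1]=[CH:9]2)[C@H:5]1C=O`. To name the molecules, partner A is `[cH:1]1[cH:9][cH:7]o[cH:3]1`, which bears C1, C3, C7 and C9, and partner B is `C/[CH:2]=[CH:5]/C=O`, which bears C2 and C5. The drawing shows a ring of five atoms in partner A, with an oxygen between C7 and C3. In partner B a methyl group stands on C2 and an aldehyde group on C5. C7-C2 forms and C3-C5 forms, and the oxygen ends up as a bridge in the product. The reacting atoms make a ring of six atoms at the transition state, which is exo, with partner B s-cis.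

How did the forecast run from there? The forecaster reasoned that the aldehyde group pulls electron density away from the double bond of the enal. It reasoned that C2 would therefore be the more electrophilic end. The forecaster expected the carbons next to the ring oxygen to engage C2 more strongly, so that C7-C2 should be the shorter of the two forming bonds at the saddle point. The methyl group was thought to temper that difference, and the forecaster expected it to stay in place all the same. On the barrier, the forecaster argued that the five-membered ring gives up a special stability and that the product should be hardly more stable than the separated molecules. It reasoned that joining two molecules into one would add an entropic cost. The forecaster thought the methyl group would make the enal a somewhat poorer partner. The forecaster pictured both forming bonds as still long and the ring as hardly distorted, so it expected an early transition state.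

What has to be known to begin with? The distance between the methyl-bearing carbon and its ring partner. The optimised saddle point has C7-C2 measuring 1.91 Å at the transition state. On that distance, the forecast of 2.20 Å for C7-C2 was 0.29 Å too long. Next comes the other new bond, and here the geometry shows C3-C5 measuring 2.39 Å. The forecast of 2.50 Å for C3-C5 was 0.11 Å too long, which counts as a hit.

How high is the saddle point? A convention is needed before any energy: what follows is free energy (harmonic, 1 M) at PBE0-D3(BJ)/def2-SVP on geometries from B3LYP-D3(BJ)/def2-SVP in the gas phase wherever nothing else is named, with each barrier counted from the separated molecules. Does the answer depend on the functional? With the geometries kept fixed, the barrier in free energy (harmonic, 1 M) above the separated molecules in the gas phase, always with the saddle point and the minima on both sides as optimised at B3LYP-D3(BJ)/def2-SVP, comes to 30.8 kcal/mol at B3LYP-D3(BJ)/def2-SVP, 30.9 kcal/mol at M06-2X/6-31G(d), 34.6 kcal/mol at ωB97M-V/def2-TZVP, 34.7 kcal/mol at ωB97X-D/6-311+G(d,p) and 27.1 kcal/mol at PBE0-D3(BJ)/def2-SVP. For the height of the climb, the blind forecast of 32.0 kcal/mol for the barrier in free energy (harmonic, 1 M) above the separated molecules at PBE0-D3(BJ)/def2-SVP//B3LYP-D3(BJ)/def2-SVP in the gas phase was 4.9 kcal/mol too high.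

Where along the path does the saddle point lie? Lengths alone leave that open, and bond orders are the next thing to ask for. A word on definitions is due: the charges are IAO charges and the bond orders are of Wiberg's kind, in the IAO basis, at B3LYP-D3(BJ)/def2-SVP. By that yardstick, C7-C2 has covered 59% of the way to its product bond order at the transition state, while C3-C5 has covered 31% of the way to its product bond order. Over the pair, the two forming bonds have made 45% of their change in bond order on average. Concerning the position of the saddle point, the blind forecast that the transition state would be early does not hold: the transition state is central.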